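Question: for the addition of `[H]/[N:2]=[CH:6]/C` to the carbonyl group of `C[C:5](=[O:3])O`, how does the computed barrier depend on the level of theory?

Two bonds have to be made: C5-C6 forms between the carbonyl carbon of the acid and the imine carbon, and O3-N2 forms between the carbonyl oxygen and the imine nitrogen. No bond is broken outright. The double bond C6-N2 drops to a single bond, and the double bond C5-O3 drops to a single bond as well. The whole step is `C[C:5](O)=[O:3].[H]/[N:2]=[CH:6]/C>>C[C@:5]1(O)[O:3][NH:2][C@@H:6]1C`. The product `C[C@H:6]1[NH:2][O:3][C@:5]1(C)O` is drawn with C5, O3, N2 and C6 joined in a cycle; C5 keeps its methyl and hydroxyl groups, C6 keeps its methyl group and its hydrogen, and N2 keeps its hydrogen. At the saddle point the reacting atoms form a ring of four atoms. The saddle point and the minima on both sides of it were optimised at B3LYP-D3(BJ)/def2-SVP in the gas phase; every other level enters as a single point on those geometries.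

What remains open is a matter of energy. How high is the barrier at the level of the geometries? What do the other levels give for it? By how much, and in which direction, does each differ from the starting value?

As a convention, energies are given in electronic energy at B3LYP-D3(BJ)/def2-SVP in the gas phase, unless something else is named, and a barrier is counted from the separated molecules. For the heights, on the geometries optimised at B3LYP-D3(BJ)/def2-SVP, the saddle point's and those of the minima on both sides, the barrier in electronic energy above the separated molecules in the gas phase comes to 86.9 kcal/mol at B3LYP-D3(BJ)/def2-SVP, 92.3 kcal/mol at B3LYP/def2-SVP, 94.4 kcal/mol at M06-2X/def2-TZVP and 91.4 kcal/mol at ωB97M-V/def2-TZVP.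

The same hybrid appears with and without its dispersion term, and here at B3LYP-D3(BJ)/def2-SVP, in electronic energy, the D3(BJ) dispersion term lowers the barrier, counted from the separated molecules, by 5.4 kcal/mol.

Next come the two levels with the triple-zeta basis. For the first of them, set against B3LYP-D3(BJ)/def2-SVP, M06-2X/def2-TZVP//B3LYP-D3(BJ)/def2-SVP raises the barrier, counted from the separated molecules, by 7.5 kcal/mol, both in electronic energy in the gas phase. For the second, set against B3LYP-D3(BJ)/def2-SVP, ωB97M-V/def2-TZVP//B3LYP-D3(BJ)/def2-SVP raises the barrier, counted from the separated molecules, by 4.5 kcal/mol, both in electronic energy in the gas phase.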